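In `[H]/[N:5]=[C:6](\C)O.C[CH:3]=O>>C[C:3](=O)[NH:5][CH:6](C)O`, the bonds to be made are C6-H3 and N5-C3, and the bond to be broken is C3-H3. In this step a carbon-hydrogen bond forms, a carbon-nitrogen bond forms, a carbon-hydrogen bond breaks and a carbon-nitrogen double bond becomes a single bond; the steps of its class, steps that start from two molecules, taken from a public data set and computed anew, all share this pattern of bonds between the same elements. Of a structure only the changing bonds, and which of them have an atom in common, decide on membership; 9 non-hydrogen atoms is the largest member's size. One molecule, `[H]/[N:5]=[C:6](\C)O`, is an imidic acid: N5 carries one hydrogen and is doubly bonded to C6, and C6 carries a methyl group and a hydroxyl group. The other, `C[CH:3]=O`, is acetaldehyde: its carbonyl carbon C3 carries a methyl group, the carbonyl oxygen and H3. H3 passes from C3 to C6, one end of the double bond, and N5, the other end, takes up C3. C6-N5 drops to a single bond. At the saddle point, C3, H3, C6 and N5 form a ring of four atoms. In the product, `C[C:3](=O)[NH:5][CH:6](C)O`, the new bonds make C3 the carbonyl carbon of an amide, with N5 in the place of H3; C6 is now a saturated carbon bearing the former H3, a methyl group, a hydroxyl group and N5; and N5 bears one hydrogen and links the two carbons. Counted from the separated molecules: electronic energies, gas phase, geometries from B3LYP-D3(BJ)/def2-SVP throughout. From M06-2X/def2-TZVP to ωB97M-V/def2-TZVP this step's barrier goes from 53.3 kcal/mol to 53.4 kcal/mol: by +0.1 kcal/mol. Its class, 32 steps computed alike, has a median of +0.1 kcal/mol for that change, with eight of ten from -1.1 kcal/mol to +0.7 kcal/mol: this step lies inside that span. The class's median move is small, +0.1 kcal/mol, so it is the allowance that counts; what carries over to a next step computed alike is the barrier at M06-2X/def2-TZVP plus the class's median, with an allowance of 1.2 kcal/mol, as an estimate of the barrier at ωB97M-V/def2-TZVP: the sum lay that near in eight of ten or more of the steps counted. If nothing is added, this step's barrier at M06-2X/def2-TZVP is 0.1 kcal/mol off the one at ωB97M-V/def2-TZVP; once the median is added the distance is 0.0 kcal/mol (the sum: 53.4 kcal/mol): within the allowance. This step belongs to the 32 steps counted.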